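`O=c1o[cH:7][cH:2][cH:1][c:9]1C(F)(F)F.c1coc([C:8]#[CH:5])n1`

Two bonds have to be made, C9-C8 and C7-C5, in `O=c1o[cH:7][cH:2][cH:1][c:9]1C(F)(F)F.c1coc([C:8]#[CH:5])n1>>O=C1O[C@@H:7]2[CH:2]=[CH:1][C@@:9]1(C(F)(F)F)[C:8](c1ncco1)=[CH:5]2`. I find none that has to break outright. I take the partners one at a time. The first partner, `O=c1o[cH:7][cH:2][cH:1][c:9]1C(F)(F)F`, is a six-membered ring with one ring oxygen and a carbonyl group. The trifluoromethyl group stands on C9, next to the carbonyl carbon. C7 is the ring carbon bonded to the ring oxygen. C1 and C2 lie between C9 and C7. The second partner, `[CH:5]#[C:8]c1ncco1`, ends in C5, which carries hydrogen. C8 carries a five-membered ring with one oxygen and one nitrogen. So C9 and C7 are the two ends of the four-carbon run C9, C1, C2, C7, and C8 and C5 are the two ends of the triple bond. C9 bonds to C8, the carbon with the ring. C7 bonds to C5, the terminal carbon.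

As drawn, from left to right, this step is a Diels-Alder reaction of a 2-pyrone with an alkyne.

Three bridges of two atoms each now join C9 and C7: C1 and C2, C8 and C5, and the carbonyl carbon with the ring oxygen. As drawn, C1-C2 rises to a double bond. C9-C1 drops to a single bond. C2-C7 drops to a single bond. C8-C5 goes from triple to double.

Now I need numbers. What follows is electronic energy at B3LYP-D3(BJ)/def2-SVP in the gas phase wherever nothing else is named, with each barrier counted from the complex of the two partners. The bond orders are of Wiberg's kind, in the IAO basis.

Where does the transition state lie? The transition state comes at 27% of the stretch of the path in which the bonds change. I look at C9-C8 and C7-C5 at that point. 27% into the stretch of the path in which the bonds change, the electronic energy at B3LYP-D3(BJ)/def2-SVP in the gas phase stands at 25.7 kcal/mol above the complex of the two partners; C9-C8 is 2.81 Å long (bond order 0.15), C7-C5 is 1.91 Å long (0.51). The climb to it comes out as a barrier of 25.7 kcal/mol in electronic energy above the complex of the two partners at B3LYP-D3(BJ)/def2-SVP in the gas phase. Beside that stands a barrier of 31.8 kcal/mol in electronic energy above the complex of the two partners at ωB97M-V/def2-TZVP//B3LYP-D3(BJ)/def2-SVP in the gas phase.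

How far have the two forming bonds come by then? The two forming bonds have made 33% of their change in bond order at the transition state, on average: by that measure (under 40% early, over 60% late) it is early; where it lies on the way, in per cent of the stretch, is another measure.

Do C9-C8 and C7-C5 change together or one after the other? Along the path C9-C8 lags behind C7-C5. Along the path the bonds change in one stage. At which point of the stretch is each bond half changed? C7-C5 is half changed at 27% of the stretch of the path in which the bonds change, and C9-C8 is half changed at 62% of that stretch.

I look at C9-C8 and C7-C5 once more. 99% into the stretch of the path in which the bonds change, the electronic energy at B3LYP-D3(BJ)/def2-SVP in the gas phase stands at 12.3 kcal/mol below the complex of the two partners; C9-C8 is 1.67 Å long (bond order 0.87), C7-C5 is 1.52 Å long (0.98). At 99% of that stretch the path is not yet at its end: the energy there lies 15.5 kcal/mol above the minimum at the product end of the path. The calculation gives a -27.8 kcal/mol reaction energy in electronic energy between the minima at the two ends of the path at B3LYP-D3(BJ)/def2-SVP in the gas phase.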